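`CC(C)(C)[C:1]1=[C:6](C#N)[C@@H:7]2O[C@H:5]1[CH:4]=[CH:2]2>>CC(C)(C)[C:1]#[C:6]C#N.o1[cH:7][cH:2][cH:4][cH:5]1`

`COc1ccccc1[C:1]1=[C:6](C#N)[C@H:7]2O[C@@H:5]1[CH:4]=[CH:2]2>>COc1ccccc1[C:1]#[C:6]C#N.o1[cH:7][cH:2][cH:4][cH:5]1`

One class holds both reactions shown: taken from left to right as drawn, either one is a retro-Diels-Alder loss of an alkyne from a 7-oxanorbornadiene to a furan.

The tert-butyl member and the 2-methoxyphenyl member share one core on the left-hand side: a six-membered carbon ring running C1, C6, C7, C2, C4, C5, with a single oxygen bridging C5 and C7. That ring holds two double bonds, C1-C6 and C2-C4, and a cyano group stands on C6. Each left-hand side is one bicyclic molecule. Each right-hand side is two separate molecules: furan, a five-membered ring of the oxygen with C7, C2, C4 and C5, and an alkyne with C1 and C6 as its two triple-bonded carbons, the cyano group still on C6. The bond changes are the same in both members. C7-C6 breaks and C5-C1 breaks, and the two fragments have no bond between them on the right. C1-C6 rises to a triple bond. C7-C2 rises to a double bond, C4-C5 rises to a double bond, and C2-C4 drops to a single bond. One group differs, and it stands on C1 on both sides of each reaction: directly on an atom whose bonds change. In the tert-butyl member, C1 bears a tert-butyl group through its central carbon. In the 2-methoxyphenyl member, C1 bears a benzene ring, with the methoxy group on the ring carbon next to the one bonded to C1.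

Both reaction energies are defined alike: the difference between the separate, relaxed molecules of the two sides, with the left-hand side subtracted; neither the kind of energy nor the level changes: each number is an electronic reaction energy at B3LYP-D3(BJ)/def2-SVP; two reaction energies within 1.0 kcal/mol of each other are too close to call; otherwise the more negative one is named as the lower; the same structures, those optimised in the gas phase, are used in both media.

In the gas phase the reaction energy of the tert-butyl member is 11.4 kcal/mol and that of the 2-methoxyphenyl member 13.8 kcal/mol: a difference of 2.4 kcal/mol, and the tert-butyl member lies lower.

Taken in a conductor-like polarizable continuum model of acetonitrile, the reaction energy is 12.3 kcal/mol in the tert-butyl member's case and 13.9 kcal/mol in the 2-methoxyphenyl member's; the difference comes to 1.6 kcal/mol, and the lower value belongs to the tert-butyl member.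

The 2-methoxyphenyl member's reaction energy less the tert-butyl member's equals the energy of an exchange on paper, in which the 2-methoxyphenyl member's reaction runs forwards and the tert-butyl member's backwards.

The shifts from the gas phase to the conductor-like model of acetonitrile are +0.9 kcal/mol (the tert-butyl member) and +0.1 kcal/mol (the 2-methoxyphenyl member); the difference between the two changes by 0.8 kcal/mol, from +2.4 kcal/mol to +1.6 kcal/mol.

For 202 counted pairs from 157 reactions of the class, the median sizes are 1.0 kcal/mol for the shift of a reaction energy and 0.4 kcal/mol for the change of a difference; in eight pairs out of ten the change stays at 0.8 kcal/mol or less; ranking is possible in the gas phase for 108 pairs: in the conductor-like model of acetonitrile the ranking comes out the same in 99, opposite in none, too close to call in 9; this pair was itself counted for the class.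

If a pair is a new one of this class, carry the difference in the gas phase over unchanged; eight times out of ten the difference in the conductor-like model of acetonitrile lies within 0.8 kcal/mol of that; the lower member stays the lower in 99 of 108 pairs that can be ranked; a difference changes by 0.4 kcal/mol in the median, a reaction energy on its own shifts by 1.0 kcal/mol: at least twice as much; the counts compare one setting with the other and give no verdict on the continuum model.

In this pair the difference changes by 0.8 kcal/mol, within the rule's 0.8 kcal/mol; and the tert-butyl member keeps the lower reaction energy from the gas phase to the conductor-like model of acetonitrile.

How often such an estimate holds was counted on some computed cases of the class; for further cases it may hold less often.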